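The forecaster in this case worked from the drawing alone, together with the bonds that change, the level and the medium, and it saw none of the calculated numbers. The step as drawn is `COC(=O)C[C:1](=O)[O:8]/[CH:3]=[CH:5]\[C:9](C)=[O:2]>>COC(=O)C[C:1](=O)[O:2]/[C:9](C)=[CH:5]\[CH:3]=[O:8]`. As drawn, from left to right, this step is a 1,5-shift of an acyl group between the two oxygens of an enol ester of a 1,3-dicarbonyl compound.

Reading the left side, C1 is an acyl carbon with its own carbonyl oxygen, and a methylene group links it to the methyl ester. O8 joins C1 to C3, C3 is double-bonded to C5, and C5 is bonded to C9, a ketone carbon that bears a methyl group and the oxygen O2. On the right side, C1 sits on O2, and C9 carries that oxygen in an enol ester, while C3 and O8 form an aldehyde. O2-C1 forms and O8-C1 breaks. In the drawing, C3-O8 rises to a double bond and C9-C5 rises to a double bond, while O2-C9 and C5-C3 each drop to a single bond. What a reader cannot take from the drawing is how high the saddle point lies, how long the two partial carbon-oxygen bonds are there, and what position the saddle point takes along the path.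

The forecaster reasoned that C1 must expand its coordination as the acyl group crosses from O8 to O2. The forecaster pictured C1 as roughly tetrahedral at the saddle point. The forecaster argued that the oxygen lone pairs must align through a ring that includes a conjugated alkene. The forecaster judged the barrier from these two demands. The forecaster thought that both partial carbon-oxygen bonds would be long at the same time. The forecaster reasoned that the more substituted product enol ester, with the methyl on C9, would lie modestly below the reactant. The forecaster concluded that a mild energy release would leave the saddle point central. The breaking O8-C1 bond should be a bit shorter than the forming O2-C1 bond at that point.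

The energies of the path come next. What follows is electronic energy at ωB97M-V/def2-TZVP on geometries from B3LYP-D3(BJ)/def2-SVP in the gas phase wherever nothing else is named, with each barrier counted from the reactant at its lowest located minimum. The calculation gives a 17.4 kcal/mol barrier in electronic energy above the reactant at its lowest located minimum at ωB97M-V/def2-TZVP//B3LYP-D3(BJ)/def2-SVP in the gas phase. The blind forecast of 28.0 kcal/mol for the barrier in electronic energy above the reactant at its lowest located minimum at ωB97M-V/def2-TZVP//B3LYP-D3(BJ)/def2-SVP in the gas phase lies 10.6 kcal/mol over the calculated value.

Geometry is the next matter. The breaking bond runs along the path from an O8-C1 distance of 1.39 Å at the reactant end of the path to an O8-C1 distance of 1.71 Å at the transition state. The forecast of 1.88 Å for O8-C1 is 0.17 Å longer than the calculated value. For the forming bond, the optimised structures have an O2-C1 distance of 1.38 Å at the product end of the path and an O2-C1 distance of 1.73 Å at the transition state. The forecast of 2.02 Å for O2-C1 is 0.29 Å longer than the calculated value. Side by side, O2-C1 at the transition state, 1.73 Å, and O8-C1, 1.71 Å, are about the same.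

Bond orders and charges take the description further. Bond orders are Wiberg bond orders in the IAO basis and charges are IAO charges, at B3LYP-D3(BJ)/def2-SVP. The forming and breaking bonds carry an O2-C1 bond order of 0.49 at the transition state and an O8-C1 bond order of 0.51. Along the chain joining the two oxygens, the carbon-carbon bonds show a C9-C5 bond order of 1.31 and a C5-C3 bond order of 1.42. The carbon-oxygen bonds of that chain show a C3-O8 bond order of 1.40 and an O2-C9 bond order of 1.43. The acyl carbon carries 0.55 e on C1 at the reactant end of the path and 0.55 e on C1 at the transition state. The oxygen that receives the acyl group has -0.43 e on O2 at the reactant end of the path and -0.36 e on O2 at the transition state. The oxygen that gives it up has -0.32 e on O8 at the reactant end of the path and -0.37 e on O8 at the transition state.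

The remaining question is the position of the saddle point along the path. O2-C1 has made 49% of its change in bond order, and O8-C1 has made 48% of its change in bond order. On average the two forming and breaking bonds stand at 48% of their change in bond order, and the two bonds show a synchronicity of 0.99 at the transition state. The blind forecast that the transition state would be central holds: the saddle point is central.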